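In `c1coc([C:7]2=[CH:1][CH2:12][CH2:6][CH:10]=[CH:9]2)c1.[CH:3]#[CH:11]>>c1coc(-[c:7]2[cH:9][cH:10][cH:6][cH:12][cH:1]2)c1.[CH2:3]=[CH2:11]`, two bonds have to be made, H12-C3 and H6-C11, and two have to be broken, H12-C12 and C6-H6. As drawn, from left to right, this step is a transfer of two hydrogens from a cyclohexadiene to an alkyne, drawn as one step. The hydrogens come from `[CH:10]1=[CH:9][C:7](c2ccco2)=[CH:1][CH2:12][CH2:6]1`, a six-membered carbon ring whose atoms run C7, C1, C12, C6, C10, C9. Double bonds join C7 to C1 and C10 to C9, and the two double bonds are conjugated through the single bond between C7 and C9. C12 and C6 are neighbouring methylene carbons: C12 carries H12 and one further hydrogen, and C6 carries H6 and one further hydrogen. A furyl group is attached at C7 through a furan carbon next to the ring oxygen, and C1 stands between C7 and C12. The partner is `[CH:3]#[CH:11]`, acetylene, with the triple bond C3-C11 and one hydrogen on each carbon. H12 passes from C12 to C3, and H6 passes from C6 to C11. C12-C6, C12-C1 and C6-C10 gain double-bond character. The six-membered ring of `[cH:6]1[cH:10][cH:9][c:7](-c2ccco2)[cH:1][cH:12]1` is a benzene ring with the furyl group on C7 and one hydrogen on each of C1, C12, C6, C9 and C10. C3-C11 is a double bond in `[CH2:3]=[CH2:11]`, ethylene, with the former H12 on C3 and the former H6 on C11. One level throughout, B3LYP-D3(BJ)/def2-SVP, geometries and harmonic frequencies included; 298.15 K, ideal gases at 1 atm each; in this class two molecules meet at the saddle point; each barrier is taken from the separated molecules. A free energy of activation holds more than the electronic barrier: the changes in zero-point energy and thermal enthalpy, and the entropy change times minus the temperature. This step shows 22.7 kcal/mol as electronic barrier and 29.8 kcal/mol in free energy, hence a correction of +7.1 kcal/mol. The entropy term alone comes to +10.6 kcal/mol: at the saddle point two molecules move as one unit, and free motion has turned into vibration. A median correction of +7.6 kcal/mol comes from 46 counted steps of the class; the range +7.1 kcal/mol to +9.1 kcal/mol covers four of five; the step told here lies at the lower end of that range. Expect a further step's barrier in free energy to be its electronic barrier plus 7.6 kcal/mol, with a margin of 1.5 kcal/mol, as in at least four of five counted steps of the class. Here: 22.7 kcal/mol plus 7.6 kcal/mol makes 30.3 kcal/mol, against 29.8 kcal/mol computed: 0.5 kcal/mol apart, inside the margin. This step's electronic barrier is better taken from ωB97M-V/def2-TZVP, which on the same geometries gives 33.7 kcal/mol.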